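In `[BH3-:7][NH3+:5].C[C:1](C)=[N:6]c1cccc(F)c1>>[BH2:7][NH2:5].C[CH:1](C)[NH:6]c1cccc(F)c1`, the bonds to be made are H5-N6 and H7-C1, and the bonds to be broken are H5-N5 and B7-H7. The step drawn here, read from left to right, is a transfer of two hydrogens from an amine borane to an imine. The amine borane `[BH3-:7][NH3+:5]` has B7 joined to N5 by a single bond. B7 bears three hydrogens, H7 among them, and a formal negative charge; N5 bears three hydrogens, H5 among them, and a formal positive charge. The imine `C[C:1](C)=[N:6]c1cccc(F)c1` has a double bond between C1 and N6, and neither of these two atoms bears a hydrogen. C1 carries two methyl groups, and N6 carries a phenyl ring with a fluorine atom meta to the ring carbon bonded to N6. H5 passes from N5 to N6, and H7 passes from B7 to C1. C1-N6 drops to a single bond. The products are `[BH2:7][NH2:5]`, where B7 and N5 each bear two hydrogens and no formal charge, and the amine `CC(C)Nc1cccc(F)c1`. Barriers are told in electronic energy, at B3LYP-D3(BJ)/def2-SVP; as its zero a barrier has the separated molecules; the structures are the gas-phase ones throughout, and a solvent model is laid on them in single-point calculations. The barrier of this step is 5.3 kcal/mol in the gas phase, 16.4 kcal/mol in a conductor-like polarizable continuum model of acetonitrile, a shift of +11.1 kcal/mol with the change of medium. Across the 117 steps counted in this class, a median shift of +9.4 kcal/mol is found, and a span of +6.9 kcal/mol to +11.1 kcal/mol for eight of ten; this step belongs to those counted and lies at the upper edge of that span. If a further step of this class is in question, its barrier in the gas phase plus 9.4 kcal/mol stands for the one in the conductor-like model of acetonitrile, the margin being 2.5 kcal/mol, the span's greatest distance from the median; no error of a continuum model is in that margin, only the spread of the shift. Taking this step as the case, 5.3 kcal/mol plus 9.4 kcal/mol is 14.7 kcal/mol; the calculation in the conductor-like model of acetonitrile gives 16.4 kcal/mol, so that 1.7 kcal/mol lies between the two, inside the margin; had nothing been added, 11.1 kcal/mol would lie between the two. On the same geometries the more reliable ωB97M-V/def2-TZVP gives this step a gas-phase barrier of 12.6 kcal/mol.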